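The azide `C=C[N:5]=[N+:9]=[N-:2]` carries a vinyl group on its substituted nitrogen N5, and the chain of three nitrogens runs from N5 through N9 to the terminal nitrogen N2. As drawn, N9 bears the formal positive charge and N2 the formal negative one. The alkene `N#CC[CH:7]=[CH2:8]` has a cyanomethyl branch on C7, whereas C8 is a plain methylene end. One saturated carbon stands between the cyano group and the double bond.

The two ends of the azide can meet the two ends of the alkene in two ways. The names of the two paths say where the substituted carbon C7 ends up. On the path called substituted carbon at substituted nitrogen, drawn as `C=C[N:5]=[N+:9]=[N-:2].N#CC[CH:7]=[CH2:8]>>C=C[N:5]1[N:9]=[N:2][CH2:8][C@@H:7]1CC#N`, the new bonds are N5-C7 and N2-C8. On the path called substituted carbon at terminal nitrogen, drawn as `C=C[N:5]=[N+:9]=[N-:2].N#CC[CH:7]=[CH2:8]>>C=C[N:5]1[N:9]=[N:2][C@H:7](CC#N)[CH2:8]1`, the new bonds are N5-C8 and N2-C7. Both paths start from the same molecules, and the pairing of the ends is all that separates them. Each closes a five-membered ring that keeps the vinyl group on N5 and the cyanomethyl branch on C7. In each drawn product, N5-N9 drops to a single bond and C7-C8 drops to a single bond.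

From these structures the forecaster reasoned that the cyanomethyl group would withdraw electron density inductively, from C7 more strongly than from C8. It reasoned that N5 would be the more nucleophilic end of the azide and that N2 would be the more electrophilic one. The forecaster expected N5 to approach C8 and N2 to close onto C7. It argued that the rival pairing would stack two substituents on adjacent ring atoms. The forecaster judged that this bias would add to the electronic one. The forecaster expected that the substituted carbon at terminal nitrogen path would have the lower barrier.

Unless the sentence names something else, read every energy as electronic energy at ωB97M-V/def2-TZVP on geometries from B3LYP-D3(BJ)/def2-SVP in the gas phase and every barrier as measured from the separated molecules. As to the two barriers, the blind forecast that the substituted carbon at terminal nitrogen path would have the lower barrier does not hold: the barrier in electronic energy above the separated molecules at ωB97M-V/def2-TZVP//B3LYP-D3(BJ)/def2-SVP in the gas phase on the substituted carbon at terminal nitrogen path, 19.4 kcal/mol, and that on the substituted carbon at substituted nitrogen path, 19.2 kcal/mol, are about the same.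

Both paths pass through a transition state in which the reacting atoms form a ring of five atoms. For the pairing that joins C7 to N5, N5-C7 at the transition state of the substituted carbon at substituted nitrogen path, 2.16 Å, is longer than N2-C8, 2.09 Å. For the pairing that joins C8 to N5, N5-C8 at the transition state of the substituted carbon at terminal nitrogen path, 2.13 Å, and N2-C7, 2.15 Å, are about the same.

Now the two barriers side by side. In the calculation, the barrier in electronic energy above the separated molecules at ωB97M-V/def2-TZVP//B3LYP-D3(BJ)/def2-SVP in the gas phase of the substituted carbon at substituted nitrogen path and that of the substituted carbon at terminal nitrogen path lie 0.2 kcal/mol apart, which counts as about the same. The substituted carbon at substituted nitrogen path and the substituted carbon at terminal nitrogen path lie too close to name a winner.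

What remains is how the two transition states compare, one question at a time. By bond order is meant the Wiberg bond order in the IAO basis, at B3LYP-D3(BJ)/def2-SVP. On the progress of the new bonds, the mean share of their change in bond order that the two forming bonds have made at the transition state of the substituted carbon at terminal nitrogen path, 35%, and that at the transition state of the substituted carbon at substituted nitrogen path, 37%, are about the same. The transition state is early in both paths. Turning to how evenly the two new bonds develop, the synchronicity at the transition state of the substituted carbon at substituted nitrogen path, 0.91, is smaller than that at the transition state of the substituted carbon at terminal nitrogen path, 0.98. On the product side, the reaction energy in electronic energy between the separate, relaxed molecules of the two sides at ωB97M-V/def2-TZVP//B3LYP-D3(BJ)/def2-SVP in the gas phase on the substituted carbon at terminal nitrogen path, -33.6 kcal/mol, and that on the substituted carbon at substituted nitrogen path, -32.8 kcal/mol, are about the same. For a second pair of barriers, the barrier in electronic energy above the separated molecules at B3LYP-D3(BJ)/def2-SVP in the gas phase on the substituted carbon at terminal nitrogen path, 12.9 kcal/mol, and that on the substituted carbon at substituted nitrogen path, 12.6 kcal/mol, are about the same.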